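Read the drawing: `COC(=O)[N:7]=[N+:1]=[N-:6].C1COC([C:3]#[CH:2])O1>>COC(=O)[n:7]1[n:1][n:6][cH:2][c:3]1C1OCCO1`. The azide carries an ester group on N7, the nitrogen at one end of its chain of three. N1 stands in the middle, and N6 at the far end bears no group at all. C3 and C2 are the two alkyne carbons. C2 bears a hydrogen, and C3 carries a five-membered ring holding two oxygen atoms, joined through the ring carbon that sits between those oxygens.

Which bonds must form? Two of them, each joining one end of the azide chain to one alkyne carbon: N7-C3 forms on the side of the ring, and N6-C2 forms at the carbon with the hydrogen. The product holds a new five-membered ring of three nitrogen atoms and two carbon atoms, with the ester group and the oxygen-bearing ring on neighbouring ring atoms, N7 and C3.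

The step drawn here, read from left to right, is a 1,3-dipolar cycloaddition of an azide to an alkyne.

The saddle point of this step and the minima on both sides were optimised at B3LYP-D3(BJ)/def2-SVP, and every other level here is a single point on those structures. How high is the barrier? How far does its number differ from level to level, and what do a change of basis set and a change of functional each do to it?

Unless something else is named, an energy here is an electronic energy at B3LYP-D3(BJ)/def2-SVP in the gas phase and a barrier is counted from the complex of the two partners.

The shifts come before the barriers. With B3LYP-D3(BJ)/def2-SVP as the reference, B3LYP/6-31G(d)//B3LYP-D3(BJ)/def2-SVP moves the barrier, counted from the complex of the two partners, by no more than 0.4 kcal/mol, in electronic energy in the gas phase: the two values count as about the same. With the functional of the geometry kept and the basis set changed, with B3LYP-D3(BJ)/def2-SVP as the reference, B3LYP-D3(BJ)/def2-TZVP//B3LYP-D3(BJ)/def2-SVP gives a barrier, counted from the complex of the two partners, that is 2.3 kcal/mol higher, in electronic energy in the gas phase. Turning to the other functional, with B3LYP-D3(BJ)/def2-SVP as the reference, PBE0-D3(BJ)/def2-SVP//B3LYP-D3(BJ)/def2-SVP moves the barrier, counted from the complex of the two partners, by no more than 0.5 kcal/mol, in electronic energy in the gas phase: the two values count as about the same. With its basis set changed as well, with B3LYP-D3(BJ)/def2-SVP as the reference, PBE0-D3(BJ)/def2-TZVP//B3LYP-D3(BJ)/def2-SVP gives a barrier, counted from the complex of the two partners, that is 1.4 kcal/mol higher, in electronic energy in the gas phase.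

What, then, are the barriers themselves? Level after level on the same structures (the saddle point and the minima on both sides, from B3LYP-D3(BJ)/def2-SVP), the barrier in electronic energy above the complex of the two partners in the gas phase reads 19.8 kcal/mol at B3LYP-D3(BJ)/def2-SVP, 19.4 kcal/mol at B3LYP/6-31G(d), 22.1 kcal/mol at B3LYP-D3(BJ)/def2-TZVP, 19.3 kcal/mol at PBE0-D3(BJ)/def2-SVP and 21.2 kcal/mol at PBE0-D3(BJ)/def2-TZVP.

One question remains: what separates the two ends of the path? On the structures of the geometry's own level, the calculation finds a -60.9 kcal/mol reaction energy at B3LYP-D3(BJ)/def2-SVP in the gas phase, in electronic energy, between the minima at the two ends of the path. The first single point brings a -61.6 kcal/mol reaction energy at B3LYP/6-31G(d)//B3LYP-D3(BJ)/def2-SVP in the gas phase, in electronic energy, between the minima at the two ends of the path. Next comes a -54.4 kcal/mol reaction energy at B3LYP-D3(BJ)/def2-TZVP//B3LYP-D3(BJ)/def2-SVP in the gas phase, in electronic energy, between the minima at the two ends of the path. The other functional brings a -70.4 kcal/mol reaction energy at PBE0-D3(BJ)/def2-SVP//B3LYP-D3(BJ)/def2-SVP in the gas phase, in electronic energy, between the minima at the two ends of the path, and the last level brings a -65.2 kcal/mol reaction energy at PBE0-D3(BJ)/def2-TZVP//B3LYP-D3(BJ)/def2-SVP in the gas phase, in electronic energy, between the minima at the two ends of the path.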